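`[N-:3]=[N+:6]=[O:7].COC[C:4](C(=O)OC)=[CH2:2]`

Reacting atoms and their groups, as drawn: C4 of the alkene carries a methyl ester group and a methoxymethyl group, and C2 beside it is a bare methylene end with two hydrogens. The whole step as drawn: `[N-:3]=[N+:6]=[O:7].COC[C:4](C(=O)OC)=[CH2:2]>>COC[C@@:4]1(C(=O)OC)[O:7][N:6]=[N:3][CH2:2]1`. The step drawn here, read from left to right, is a 1,3-dipolar cycloaddition of nitrous oxide to an alkene. Left side, two molecules. Nitrous oxide is a chain of three atoms: N3 at one end with the formal negative charge, N6 in the middle with the formal positive charge, O7 at the other end, with double bonds along the chain. The alkene has its double bond between C4 and C2. Right side, one molecule, `COC[C@:4]1(C(=O)OC)[CH2:2][N:3]=[N:6][O:7]1`: a ring of five atoms, made up of one oxygen, two nitrogens and two carbons, with no formal charges left. Two bonds form: O7-C4 and N3-C2. Nothing is cut outright. C4-C2 drops to a single bond, and O7-N6 drops to a single bond. C4 ends up with four different partners: O7, C2, the ester carbon and the carbon of the methoxymethyl group. The product is drawn as one configuration at that centre. The geometries come from B3LYP-D3(BJ)/def2-SVP and stay the same at both levels; each reaction energy is taken between the separate, relaxed molecules of the two sides; the comparison is of electronic energies in the gas phase. For this step the calculation gives a reaction energy of -7.7 kcal/mol at M06-2X/def2-TZVP and of -10.7 kcal/mol at ωB97M-V/def2-TZVP, a shift of -3.0 kcal/mol. Among the 152 steps counted for this class, the shift has its median at -2.5 kcal/mol; -3.0 kcal/mol to -1.8 kcal/mol holds eight of ten; this step, one of those counted, lies at the lower end of that span. With a further step of this class in hand, the class's rule gives its reaction energy at ωB97M-V/def2-TZVP as the one at M06-2X/def2-TZVP less 2.5 kcal/mol, usually to within 0.7 kcal/mol (how far the span above reaches from its median); the margin is on the shift between the two levels alone, not on how accurate either level is. Worked on this step, -7.7 kcal/mol less 2.5 kcal/mol makes -10.2 kcal/mol, against -10.7 kcal/mol at ωB97M-V/def2-TZVP; the difference, 0.5 kcal/mol, is inside the margin.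

How often such an estimate holds was counted on some computed cases of the class; for further cases it may hold less often.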